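`C[C:1](C)=[N+:9]=[N-:5].Clc1cccc(C[C:3]#[CH:4])c1`

The ring in which the bonds change holds five reacting atoms at the saddle point, C1, N9, N5, C4 and C3, and the step is drawn as `C[C:1](C)=[N+:9]=[N-:5].Clc1cccc(C[C:3]#[CH:4])c1>>C[C:1]1(C)[N:9]=[N:5][CH:4]=[C:3]1Cc1cccc(Cl)c1`. The step drawn here, read from left to right, is a 1,3-dipolar cycloaddition of a diazo compound to an alkyne. In `C[C:1](C)=[N+:9]=[N-:5]`, C1 carries two methyl groups and is joined to N9, and N9 is joined to the terminal nitrogen N5. In `[CH:4]#[C:3]Cc1cccc(Cl)c1`, C3 and C4 are the two carbons of the triple bond: C4 is the terminal carbon with its hydrogen, and C3 bears the methylene group that leads to the chlorinated benzene ring. Two bonds form, C1-C3 and N5-C4. On the product side, C1-N9 drops to a single bond and C3-C4 drops to a double bond.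

The saddle point and the minima on both sides were optimised at B3LYP-D3(BJ)/def2-SVP, and every other level in this discussion is a single point on those structures. Two questions are open. How high is the barrier at the level of the geometry itself, and what number does each other level give for this one saddle point? How far does each of those numbers stand from the value at the geometry's own level?

What follows is electronic energy at B3LYP-D3(BJ)/def2-SVP in the gas phase, with each barrier counted from the separated molecules, wherever nothing else is named. For the climb to the saddle point, the calculation arrives at a 9.4 kcal/mol barrier at B3LYP-D3(BJ)/def2-SVP in the gas phase, in electronic energy, above the separated molecules. The single point with the basis set changed yields an 11.8 kcal/mol barrier at B3LYP-D3(BJ)/def2-TZVP//B3LYP-D3(BJ)/def2-SVP in the gas phase, in electronic energy, above the separated molecules. Another level, with a basis set of its own, comes to a 17.9 kcal/mol barrier at B3LYP/6-31G(d)//B3LYP-D3(BJ)/def2-SVP in the gas phase, in electronic energy, above the separated molecules. With the basis set of the geometry's level kept and the functional changed, the result is a 9.1 kcal/mol barrier at PBE0-D3(BJ)/def2-SVP//B3LYP-D3(BJ)/def2-SVP in the gas phase, in electronic energy, above the separated molecules.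

Now the reaction energies, taken in the same sequence of levels. The geometry's own level gives a -57.7 kcal/mol reaction energy at B3LYP-D3(BJ)/def2-SVP in the gas phase, in electronic energy, between the separate, relaxed molecules of the two sides. The single point with the basis set changed yields a -52.7 kcal/mol reaction energy at B3LYP-D3(BJ)/def2-TZVP//B3LYP-D3(BJ)/def2-SVP in the gas phase, in electronic energy, between the separate, relaxed molecules of the two sides. The next level comes to a -51.6 kcal/mol reaction energy at B3LYP/6-31G(d)//B3LYP-D3(BJ)/def2-SVP in the gas phase, in electronic energy, between the separate, relaxed molecules of the two sides. The last of the four gives a -65.8 kcal/mol reaction energy at PBE0-D3(BJ)/def2-SVP//B3LYP-D3(BJ)/def2-SVP in the gas phase, in electronic energy, between the separate, relaxed molecules of the two sides.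

How far, then, does each barrier stand from the value at the geometry's own level? With B3LYP-D3(BJ)/def2-SVP as the reference, B3LYP-D3(BJ)/def2-TZVP//B3LYP-D3(BJ)/def2-SVP gives a barrier, counted from the separated molecules, that is 2.4 kcal/mol higher, in electronic energy in the gas phase. For the next level, with B3LYP-D3(BJ)/def2-SVP as the reference, B3LYP/6-31G(d)//B3LYP-D3(BJ)/def2-SVP gives a barrier, counted from the separated molecules, that is 8.5 kcal/mol higher, in electronic energy in the gas phase. Last, with B3LYP-D3(BJ)/def2-SVP as the reference, PBE0-D3(BJ)/def2-SVP//B3LYP-D3(BJ)/def2-SVP moves the barrier, counted from the separated molecules, by no more than 0.3 kcal/mol, in electronic energy in the gas phase: the two values count as about the same.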